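The case pairs two open-chain partners, `CC(=O)[N-:4][N+:2](C)=[CH2:6]` and `C[C:3](C#N)=[CH2:7]`, and ends in the ring compound `CC(=O)[N:4]1[N:2](C)[CH2:6][CH2:7][C@:3]1(C)C#N`. Read as drawn, the first partner carries a formal negative charge on N4 and a formal positive charge on N2. N4 bears an acetyl group. N2 bears a methyl group and is doubly bonded to the methylene carbon C6. In the second partner, C7 is an unsubstituted methylene end, while C3 holds both a methyl group and a cyano group. The reacting atoms thus differ in what they carry: each new bond joins one atom of the first partner to one atom of the alkene, and only one of these four atoms, C3, has two carbon substituents.

The product is a five-membered ring with two adjacent nitrogen atoms. To reach it, C6-C7 forms between the two methylene carbons, and N4-C3 forms between the acylated nitrogen and the substituted alkene carbon. C6-N2 drops to a single bond, and C7-C3 drops to a single bond as well. The formal charges of the first partner are gone in the product, and C3 has become a stereocentre bearing methyl, cyano, N4 and C7. The transition state treated here has the exo shape.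

The drawn structures leave several things open. Where on the path does the transition state lie? How high is it? Do the two new bonds change together or one after the other? How do the two contacts stand when the ring is close to complete?

Two conventions are needed to follow the path. For the energies, barriers are counted from the complex of the two partners; unless something else is named they are given in electronic energy, in the gas phase, at B3LYP-D3(BJ)/def2-SVP. For the extent of bonding, the bond orders are of Wiberg's kind, in the IAO basis.

The place to look is the top of the profile, and there the two contacts C6-C7 and N4-C3. In the calculation, at 33% of the stretch of the path in which the bonds change the electronic energy at B3LYP-D3(BJ)/def2-SVP in the gas phase is 6.9 kcal/mol above the complex of the two partners, with C6-C7 at 2.13 Å (bond order 0.40), N4-C3 at 2.43 Å (0.21). The climb of the path itself is a barrier in electronic energy above the complex of the two partners at B3LYP-D3(BJ)/def2-SVP in the gas phase that comes to 6.9 kcal/mol. A single-point treatment on the same geometry yields a barrier in electronic energy above the complex of the two partners at ωB97M-V/def2-TZVP//B3LYP-D3(BJ)/def2-SVP in the gas phase that comes to 11.9 kcal/mol. What is shown by these two values is one geometry evaluated twice; no free energy and no rate belong to this discussion.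

The question of sequence concerns the whole stretch and is settled by following both bond orders from one end to the other. By that count, along the path N4-C3 lags behind C6-C7.

What remains is the product end of the stretch. The things to examine there are the carbon-carbon contact between the two former methylene ends, the nitrogen-carbon contact at the quaternary centre, and the energy relative to the starting complex. Computed close to the end, at 97% of the stretch of the path in which the bonds change the electronic energy at B3LYP-D3(BJ)/def2-SVP in the gas phase is 24.8 kcal/mol below the complex of the two partners, with C6-C7 at 1.55 Å (bond order 0.97), N4-C3 at 1.67 Å (0.83).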